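Let us put both partners on the whiteboard and read what stands on the reacting atoms. The nitrone is `C1CC1[N+:5](=[CH2:3])[O-:6]`: a methylene carbon C3 is double-bonded to N5, N5 carries a formal positive charge and a cyclopropyl ring, and O6 carries the formal negative charge. The alkene is `O=C(C(F)(F)F)[CH:1]=[CH2:7]`: C7 is a bare methylene end, and C1 bears one hydrogen and the carbonyl group, whose other side holds the trifluoromethyl group. The product is `O=C(C(F)(F)F)[C@@H:1]1[O:6][N:5](C2CC2)[CH2:3][CH2:7]1`, a five-membered ring with the ring oxygen next to the ring nitrogen.

Which bonds have to change? Two new bonds are needed. C3-C7 forms, joining the two methylene carbons. O6-C1 forms, tying the oxygen to the carbon that carries the trifluoroacetyl group. Inside the partners, C3-N5 drops to a single bond, and C7-C1 drops to a single bond. The reacting atoms make a ring of five atoms at the transition state, which the calculation has as exo, with the enone s-cis.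

That leaves us with questions to carry along the path. Where in the stretch of bond changes does the transition state lie? How long are the two new bonds there? Do they change together, or one after the other? And how high is the climb?

We fix our conventions once, then walk. For the energies, unless something else is named, an energy here is an electronic energy at B3LYP-D3(BJ)/def2-SVP in the gas phase, and a barrier is counted from the complex of the two partners. For the bonds, bond orders are Wiberg bond orders in the IAO basis.

We go from the reactant end and stop at the top of the profile, where we look at the two gaps across which the partners meet, carbon to carbon and oxygen to carbon. In the calculation, at 37% of the stretch of the path in which the bonds change the electronic energy at B3LYP-D3(BJ)/def2-SVP in the gas phase is 9.1 kcal/mol above the complex of the two partners, with C3-C7 at 1.99 Å (bond order 0.49), O6-C1 at 2.43 Å (0.20). This stop is the saddle point itself: the transition state lies at 37% of the stretch of the path in which the bonds change.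

How high is it, then? The path's own level yields a 9.1 kcal/mol barrier in electronic energy above the complex of the two partners at B3LYP-D3(BJ)/def2-SVP in the gas phase. On the same geometry, the second functional returns a 13.2 kcal/mol barrier in electronic energy above the complex of the two partners at ωB97M-V/def2-TZVP//B3LYP-D3(BJ)/def2-SVP in the gas phase.

Now we walk on toward the product end and keep our eyes on the same two contacts, the oxygen end above all, and on where the energy stands against the complex. Close to the end of the stretch, at 98% of the stretch of the path in which the bonds change the electronic energy at B3LYP-D3(BJ)/def2-SVP in the gas phase is 8.6 kcal/mol below the complex of the two partners, with C3-C7 at 1.55 Å (bond order 0.97), O6-C1 at 1.58 Å (0.84).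

One question is still open on the board, the order of the two new bonds. Does the ring close at both ends alike? Followed over the whole computed stretch, along the path O6-C1 lags behind C3-C7.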